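The question is which bonds change in `C[S@@:1](=[O:9])[CH2:7][CH2:5]c1ccco1>>C[S:1][OH:9].c1coc([CH:5]=[CH2:7])c1`, and how high the barrier of this step is. H5-O9 has to be made, and H5-C5 and C7-S1 have to be broken. As drawn, from left to right, this step is a sulfoxide syn elimination. The reactant is one neutral molecule. Its sulfur atom S1 carries a methyl group, the doubly drawn oxygen O9 and the methylene carbon C7, and it is drawn as a stereocentre. C7 is joined to C5, another methylene carbon, and C5 bears H5 and a furan ring, a five-membered ring with one oxygen atom. The attachment is through the ring carbon next to that oxygen. H5 passes from C5 to O9. C7 leaves S1, and C5-C7 rises to a double bond. Two molecules stand on the right. In the smaller one, a sulfenic acid, S1 holds the methyl group and a single bond to O9, and O9 carries the former H5. In the other, the furan ring bears a vinyl group, with C5 as the ring-bound carbon with one hydrogen and C7 as the terminal methylene carbon. The structures are the gas-phase ones throughout, and a solvent model is laid on them in single-point calculations; every barrier here is an electronic energy at B3LYP-D3(BJ)/def2-SVP; every barrier is taken from the reactant at its lowest located minimum. This step's barrier is 19.3 kcal/mol in the gas phase and 22.6 kcal/mol in a conductor-like polarizable continuum model of acetonitrile, a shift of +3.3 kcal/mol with the change of medium. With 106 steps of this class counted, the barrier shifts by a median of +2.0 kcal/mol, in eight of ten steps by +0.8 kcal/mol to +3.0 kcal/mol; this step is one of the counted; it lies above that span. If a further step of this class is in question, add 2.0 kcal/mol to its barrier in the gas phase to estimate the one in the conductor-like model of acetonitrile, in most cases within 1.2 kcal/mol (so far does the span reach from its median); the margin is on the shift alone, not on how true the continuum model is; with 1.2 kcal/mol of margin on 2.0 kcal/mol, eight cases of ten share the sign of the shift, while its size runs from +0.8 kcal/mol to +3.0 kcal/mol. For the step at hand, 19.3 kcal/mol plus 2.0 kcal/mol gives 21.3 kcal/mol, and the calculation in the conductor-like model of acetonitrile has 22.6 kcal/mol; the gap, 1.3 kcal/mol, lies outside the margin; had nothing been added, 3.3 kcal/mol would lie between the two.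

How often such an estimate holds was counted on some computed cases of the class; for further cases it may hold less often.

A basis as small as def2-SVP describes oxidised sulfur poorly. With the geometries unchanged, a better level, ωB97M-V/def2-TZVP, gives this step a gas-phase barrier of 32.0 kcal/mol.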